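The two partners can be read as drawn. In `[O-:9][N+:5]#[C:8]Br` a bromine atom sits on C8, and C8 is triply bonded to N5. N5 carries the formal positive charge and is joined to O9, which carries the formal negative charge. The chain of three atoms thus has two ends, C8 with its bromine and O9 with no further substituent. In `CC(=O)O[CH:6]=[C:3](C)C` the double bond joins C6 and C3. C6 carries one hydrogen and the acetoxy group, attached through its oxygen, while C3 carries two methyl groups and no hydrogen. Each end of the chain must bond to one carbon of the double bond, so a ring of five atoms closes: C8, N5, O9, C6 and C3. The ends can pair with the two carbons in two ways.

On the path named methyl-bearing carbon at carbon, C8-C3 and O9-C6 form: `Br[C:8]#[N+:5][O-:9].CC(=O)O[CH:6]=[C:3](C)C>>CC(=O)O[C@@H:6]1[O:9][N:5]=[C:8](Br)[C:3]1(C)C`. In `CC(=O)O[C@@H:6]1[O:9][N:5]=[C:8](Br)[C:3]1(C)C` the carbon with the two methyl groups stands next to the bromine-bearing ring carbon, and the acetoxy group stands on the ring carbon bonded to O9. On the path named methyl-bearing carbon at oxygen, C8-C6 and O9-C3 form: `Br[C:8]#[N+:5][O-:9].CC(=O)O[CH:6]=[C:3](C)C>>CC(=O)O[C@H:6]1[C:8](Br)=[N:5][O:9][C:3]1(C)C`. In `CC(=O)O[C@H:6]1[C:8](Br)=[N:5][O:9][C:3]1(C)C` O9 sits on the carbon with the two methyl groups, and the acetoxy group stands on the ring carbon bonded to C8. On both paths C3-C6 drops to a single bond, and C8-N5 is drawn as a double bond in both products. The two products hold the same atoms and differ in which ring atoms are neighbours.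

The fork leaves several questions open. Where along each path does the transition state stand? What charge do the two alkene carbons carry there? How high is each barrier above the common zero? Do the two transition states differ in their bonding, and which of the two products lies lower?

At both saddle points the reacting atoms form a ring of five atoms. For all that concerns bonding and charge, bond orders are Wiberg bond orders in the IAO basis and charges are IAO charges, at B3LYP-D3(BJ)/def2-SVP. As for the position on the path, the transition state is early in both paths. The two alkene carbons come next. The computed structure has a charge of 0.00 e on C3 at the transition state of the methyl-bearing carbon at carbon path and a charge of 0.06 e on C6. Its rival has a charge of 0.01 e on C6 at the transition state of the methyl-bearing carbon at oxygen path and a charge of 0.06 e on C3.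

The energies can now be taken up. Throughout, the level is ωB97M-V/def2-TZVP//B3LYP-D3(BJ)/def2-SVP in the gas phase and the energies are given in electronic energy, unless something else is named; a barrier is counted from the separated molecules. Each path has its barrier, and the barrier in electronic energy above the separated molecules at ωB97M-V/def2-TZVP//B3LYP-D3(BJ)/def2-SVP in the gas phase on the methyl-bearing carbon at oxygen path, 11.9 kcal/mol, and that on the methyl-bearing carbon at carbon path, 12.1 kcal/mol, are about the same. Set as a gap, the barrier in electronic energy above the separated molecules at ωB97M-V/def2-TZVP//B3LYP-D3(BJ)/def2-SVP in the gas phase of the methyl-bearing carbon at carbon path and that of the methyl-bearing carbon at oxygen path lie 0.2 kcal/mol apart, which counts as about the same. For the choice between the two, the methyl-bearing carbon at oxygen path and the methyl-bearing carbon at carbon path lie too close to name a winner.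

The two transition states can also be set side by side. In the calculation, the two paths are about the same in the mean share of their change in bond order that the two forming bonds have made, the charge on C8, the charge on O9 and the synchronicity, all at the transition state. The products of the fork are a separate question, and for the two rings the reaction energy in electronic energy between the separate, relaxed molecules of the two sides at ωB97M-V/def2-TZVP//B3LYP-D3(BJ)/def2-SVP in the gas phase on the methyl-bearing carbon at carbon path, -61.9 kcal/mol, is lower than that on the methyl-bearing carbon at oxygen path, -59.7 kcal/mol. A second pair of barriers comes from the geometry calculation itself, and the barrier in electronic energy above the separated molecules at B3LYP-D3(BJ)/def2-SVP in the gas phase on the methyl-bearing carbon at oxygen path, 6.6 kcal/mol, and that on the methyl-bearing carbon at carbon path, 6.7 kcal/mol, are about the same.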